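Which bonds have to be made and broken in `O=[C:1]([N:6]=[N+:9]=[N-:4])[CH2:5]Cl>>[N:4]#[N:9].O=[C:1]=[N:6][CH2:5]Cl`?

As drawn, from left to right, this step is a Curtius rearrangement.

C5-N6 forms. C5-C1 breaks, and N6-N9 breaks as well. C5 passes from C1 to N6, and N6 leaves N9.

Which molecules stand on the two sides? The reactant `[N-:4]=[N+:9]=[N:6][C:1](=O)[CH2:5]Cl` is an acyl azide: C1 is a carbonyl carbon, bonded to its oxygen, to C5 and to the azide chain of N6, N9 and N4. The products are dinitrogen, `[N:4]#[N:9]`, built from N4 and N9, and the isocyanate `O=[C:1]=[N:6][CH2:5]Cl`, in which N6 stands between C1 and C5.

What becomes of the bonds that survive? C1-N6 rises to a double bond. N9-N4 rises to a triple bond. The formal charges of the azide, plus on N9 and minus on N4, are gone on the product side.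

What does the carbon that passes carry? C5 bears a chlorine atom and two hydrogens.

A reaction energy is the difference between the separate, relaxed molecules of the two sides; the two levels differ in how the energy is computed, not in the structures: the geometries are those of B3LYP-D3(BJ)/def2-SVP; the comparison is of electronic energies in the gas phase. This step's reaction energy is -46.7 kcal/mol at B3LYP-D3(BJ)/def2-SVP and -51.1 kcal/mol at B3LYP-D3(BJ)/def2-TZVP; the shift is -4.4 kcal/mol. Among the 224 steps counted for this class, the shift has its median at -4.8 kcal/mol; -5.4 kcal/mol to -4.5 kcal/mol holds eight of ten; this step, one of those counted, lies over that span. With a further step of this class in hand, the reaction energy at B3LYP-D3(BJ)/def2-TZVP is estimated as the one at B3LYP-D3(BJ)/def2-SVP less 4.8 kcal/mol; 0.6 kcal/mol is the margin, as far as that span reaches from the median; what the margin covers is the shift's spread among the counted steps, not the error of either level. This step by the rule: -46.7 kcal/mol less 4.8 kcal/mol comes to -51.5 kcal/mol; at B3LYP-D3(BJ)/def2-TZVP the calculation gives -51.1 kcal/mol; the difference, 0.4 kcal/mol, is inside the margin; since the margin is the span's longer side, a step beyond the end nearer the median can still lie inside it.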